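`[H]/N=[C:8](\[C:1](N)=O)[N:3](C)[C:9](C)=O`

The ring of atoms in which the bonds change holds four reacting atoms at the saddle point, C1, C8, N3 and C9, in this reaction: `[H]/N=[C:8](\[C:1](N)=O)[N:3](C)[C:9](C)=O>>C[N:3]=[C:8]=N.C[C:9](=O)[C:1](N)=O`

Sorted by what happens to the bonds, this step stands with steps that start from one molecule, from two public data sets, recomputed at one level, in which likewise a carbon-carbon bond forms, a carbon-carbon bond breaks, a carbon-nitrogen bond breaks and a carbon-nitrogen single bond becomes a double bond. The sorting looks at the changing bonds and at which of them share an atom, at nothing beyond in the molecule; the members hold up to 10 non-hydrogen atoms.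

What is the starting molecule? It is an open chain built round C8, which has three neighbours: an imine nitrogen with its hydrogen, the carbon C1 and the nitrogen N3. C1 is the carbonyl carbon of a primary amide group, and it bears an oxygen and an amino group. N3 bears three carbons: C8, a methyl group and C9. C9 is the carbonyl carbon of an acetyl group, and it bears an oxygen and a methyl group.

How are the reacting atoms joined as drawn? They make a chain that runs C1, C8, N3, C9. Its two ends are the two carbonyl carbons, and no bond links these ends in the reactant.

Which bonds change? C1-C9 forms and joins the two carbonyl carbons. C8-C1 breaks, and N3-C9 breaks. N3-C8 rises to a double bond.

What is new in the products? Two molecules now stand in place of one. The first is a carbodiimide, in which C8 bears two double bonds, one of them to N3, and N3 bears the methyl group as its sole remaining carbon substituent beside C8. The second is a keto amide: the new bond C1-C9 links the amide carbon C1 directly to the ketone carbon C9, which bears its oxygen and its methyl group.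

In this class one molecule passes through the saddle point; level, geometries and harmonic frequencies: B3LYP-D3(BJ)/def2-SVP; an ideal gas, 298.15 K, 1 atm; barriers count from the minimum at the reactant end of the path. To the electronic barrier are added the changes in zero-point energy and thermal enthalpy and the entropy term, which is minus the temperature times the change in entropy. This step has an electronic barrier of 76.2 kcal/mol; in free energy it stands at 72.8 kcal/mol: a correction of -3.4 kcal/mol. 151 steps of the class are counted: their median correction is -3.0 kcal/mol, and four of five run from -4.1 kcal/mol to -1.5 kcal/mol; this step's correction lies inside that range. A margin of 1.5 kcal/mol around the electronic barrier less 3.0 kcal/mol took in at least four in five of these steps: keep it for a further step. 76.2 kcal/mol less 3.0 kcal/mol leaves 73.2 kcal/mol; computed: 72.8 kcal/mol; the gap, 0.4 kcal/mol, lies inside the margin.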